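`[CoH:4]<-1(<-[CH:1](=[CH2:2]1)CN1[C@H](c2ccccc2)c2ccccc2CC1)(<-[C-]#[O+])(<-[C-]#[O+])<-[C-:3]#[O+]`

I begin with the organic partner, a tetrahydroisoquinoline with a phenyl group on the ring carbon beside nitrogen and an allyl arm on that nitrogen. The alkene of the arm, C1-C2, sits side-on on Co4. Here is my step: `[CoH:4]<-1(<-[CH:1](=[CH2:2]1)CN1[C@H](c2ccccc2)c2ccccc2CC1)(<-[C-]#[O+])(<-[C-]#[O+])<-[C-:3]#[O+]>>[Co:4](<-[C-]#[O+])(<-[C-]#[O+])(<-[C-:3]#[O+])[CH2:2][CH2:1]CN1CCc2ccccc2[C@H]1c1ccccc1`. The drawing shows an insertion of an alkene into a cobalt-hydrogen bond that gives the linear alkyl. An arrow in the drawing shows a ligand atom that lends electrons to the metal, and arrows from neighbouring carbons stand for one side-on hold. Both energies and geometries were taken from OrbMol v2, which is a neural network potential; OrbMol v2 approximates ωB97M-V/def2-TZVPD, and a small network taught at this level on like steps corrected both geometries and energies. At the start Co4 bears three carbon monoxide ligands. The hydride H4 sits on Co4 too. On Co4, C3 starts opposite H4, and at the end it stands beside H4. All three points were treated with paired spins, as a singlet.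

The forecaster was given the drawing, the kind of step, the method and a note on the starting form, and no number. The forecaster read the metal as electron-rich but crowded, with a hydride, three carbon monoxides and a side-on alkene around it. It reasoned that the carbon monoxides drew electron density from cobalt and left the cobalt-hydrogen bond weak and hydridic (the latter a mistake, since such withdrawal makes the hydrogen less hydridic and more acidic), and it judged that the ligand opposite H4 loosened that bond further. It expected the alkene to have to turn before C1 could reach H4, and it charged a substantial part of the barrier to this rotation, the transfer itself being easy on a late first-row metal. It judged delivery of H4 to the substituted carbon C1 a little harder than delivery to a simple terminal carbon, while it placed the phenyl-bearing ring too far away to add much strain and treated the amine nitrogen as a spectator. It expected a moderate barrier. It pictured the saddle point as a tight three-centre arrangement, with H4 still near cobalt, the metal-hydrogen bond stretched only a little and the forming C1-H4 distance still long, on the way to an unsaturated alkyl held by an agostic contact.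

Now I turn to the calculation. One arrangement of the ligands was computed, and no other reactive group of the molecule was tried. C1-H4 forms while Co4-H4 and Co4-C1 turn into an agostic contact. It is not drawn, but at the end H4 and C1 are still held by Co4, an agostic contact. At the start the alkene lies across the line from Co4 to H4, and at the saddle point it is still partly turned. The measure is gas-phase electronic energy, from the starting minimum. I find a saddle point 7.9 kcal/mol above the start. A single starting conformer lies behind the barrier. The end lies at -0.9 kcal/mol against the start, which counts as level. Electronic energies include no zero-point energy, and a hydrogen moves in this step.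

Now I go through the lengths. At the top of the barrier C1-H4 is 1.63 Å, in the final form 1.16 Å. Co4-H4 passes from 1.47 Å through 1.50 Å at the top of the barrier to 1.77 Å. The angle Co4-H4-C1 is 86° at the top of the barrier. Co4-C1 passes from 2.09 Å in the starting form to 2.13 Å at the top of the barrier and to 2.23 Å in the final form. Co4-C2 is 2.06 Å at the top of the barrier and 1.96 Å in the final form. Co4-C3 is 1.83 Å in the starting form, 1.78 Å at the top of the barrier and 1.79 Å in the final form. C1-C2 is 1.39 Å in the starting form, 1.40 Å at the top of the barrier and 1.50 Å in the final form.

Then I set the forecast beside all this. For the barrier the guess stood at 12.0 kcal/mol, 4.1 kcal/mol too high. For C1-H4 at the saddle the forecast was 1.65 Å, 0.02 Å too long. The guess for Co4-H4 at the saddle point, 1.53 Å, lay 0.03 Å too long. The drawing fixed which carbon ends on cobalt, and the calculation did not choose it.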